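In the reaction `C=[C:7]1[C:5](C)=[C:1](N)C[NH:8]1>>C=[C:7]=[C:5](C)[C@@:1]1(N)C[NH:8]1`, an amino group sits on C1, a methyl group sits on the neighbouring C5, and a methylene end is joined to C7 by a double bond outside the ring. In this step a carbon-nitrogen bond forms, a carbon-nitrogen bond breaks, a carbon-carbon single bond becomes a double bond and a carbon-carbon double bond becomes a single bond; the steps of its class, steps that start from one molecule, taken from two public data sets and computed anew, all share this pattern of bonds between the same elements. The sorting looks at the changing bonds and at which of them share an atom, at nothing beyond in the molecule; the members hold up to 9 non-hydrogen atoms.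

The reactant `C=[C:7]1[NH:8]C[C:1](N)=[C:5]1C` is a ring of five atoms: N8, C7, C5, C1 and one methylene carbon that stands between C1 and N8. N8 bears one hydrogen. C5 and C1 are joined by the double bond inside the ring. In the step, the bond N8-C1 forms and the bond N8-C7 breaks. C1-C5 drops to a single bond, and C7-C5 rises to a double bond. At the saddle point, the reacting atoms N8, C1, C5 and C7 form a ring of four atoms. The product `C=[C:7]=[C:5](C)[C@@:1]1(N)C[NH:8]1` holds a new ring of three atoms, made up of N8, C1 and the methylene carbon, and an allene unit running from the methylene end through C7 to C5. C1 now bears N8, the amino group, the ring methylene and C5, while C7 stands between two double bonds.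

One level throughout, B3LYP-D3(BJ)/def2-SVP, gas phase, geometries and harmonic frequencies included; in this class one molecule passes through the saddle point; each barrier is taken from the minimum at the reactant end of the path. Vibrations keep half a quantum each even at absolute zero: the zero-point energy; its change on the way to the saddle point goes into the barrier. The electronic barrier of this step, 86.0 kcal/mol, becomes 82.8 kcal/mol with zero-point energy: the correction amounts to -3.2 kcal/mol. 165 steps of the class are counted: their median correction is -1.8 kcal/mol, and four of five run from -2.9 kcal/mol to -1.1 kcal/mol; this step's correction lies under that range. Taking 1.8 kcal/mol off the electronic barrier of each of these steps gave the one with zero-point energy to within 1.1 kcal/mol in at least four cases in five: the margin to keep. Here: 86.0 kcal/mol less 1.8 kcal/mol leaves 84.2 kcal/mol, against 82.8 kcal/mol computed: 1.4 kcal/mol apart, outside the margin.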